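`C[C:8](=[S:6])[O:4][c:9]1cccc(C=O)c1`

Notes on this one. C9-S6 has to form and C9-O4 has to break, and those are the two bonds on the drawn list. The reaction with its labels: `C[C:8](=[S:6])[O:4][c:9]1cccc(C=O)c1>>C[C:8]([S:6][c:9]1cccc(C=O)c1)=[O:4]`. As drawn, from left to right, this step is a 1,3 shift of an aryl group from oxygen to sulfur in O-aryl thiono compounds.

Reading the left side: C9 is a carbon of the benzene ring, O4 bridges C9 and C8, and S6 is doubly bonded to C8 and attached to nothing else. Reading the right side: S6 is now the bridge between C9 and C8, and O4 is the doubly bonded atom on C8. C8 carries its methyl group on both sides and stays attached to both O4 and S6 in both drawings, so the aryl ring is what moves, from one of these atoms to the other. The other two bonds around C8 trade roles as drawn: O4-C8 rises to a double bond and C8-S6 drops to a single bond. The aldehyde group on the ring is drawn alike on both sides; one ring carbon stands between C9 and the ring carbon that bears it. The atoms are identical left and right, one molecule going to one molecule, so as drawn this is an isomerisation.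

Now for the numbers. What follows is electronic energy at B3LYP-D3(BJ)/def2-SVP in the gas phase, with each barrier counted from the minimum at the reactant end of the path, wherever nothing else is named. Charges are IAO charges and bond orders are Wiberg bond orders in the IAO basis. The path has a single stage.

Where does the transition state lie? In the calculation, the transition state is reached at 49% of the stretch of the path in which the bonds change.

How high does the energy stand at that saddle point? The climb comes out as a barrier that comes to 40.9 kcal/mol above the minimum at the reactant end of the path, in electronic energy at B3LYP-D3(BJ)/def2-SVP in the gas phase. Next to it stands a barrier that comes to 43.0 kcal/mol above the minimum at the reactant end of the path, in electronic energy at ωB97M-V/def2-TZVP//B3LYP-D3(BJ)/def2-SVP in the gas phase.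

What do C9-S6 and C9-O4 look like at the top? 49% into the stretch of the path in which the bonds change, the electronic energy at B3LYP-D3(BJ)/def2-SVP in the gas phase stands at 40.9 kcal/mol above the minimum at the reactant end of the path; C9-S6 is 2.28 Å long (bond order 0.54), C9-O4 is 1.86 Å long (0.44).

And by bond order, where does that put the transition state? The two forming and breaking bonds have made 54% of their change in bond order at the transition state, on average: by that measure (under 40% early, over 60% late) it is central; where it lies on the way, in per cent of the stretch, is another measure.

Next stop on the path, with the same two bonds to watch, C9-S6 and C9-O4. 98% into the stretch of the path in which the bonds change, the electronic energy at B3LYP-D3(BJ)/def2-SVP in the gas phase stands at 12.4 kcal/mol above the minimum at the reactant end of the path; C9-S6 is 1.96 Å long (bond order 0.95), C9-O4 is 2.28 Å long (0.04).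

At 98% of that stretch the path is not yet at its end: the energy there lies 23.4 kcal/mol above the minimum at the product end of the path. The calculation finds a reaction energy that comes to -11.0 kcal/mol between the minima at the two ends of the path, in electronic energy at B3LYP-D3(BJ)/def2-SVP in the gas phase.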